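What barrier does the step `O=C1CC[N+:5](=[CH2:8])[N-:1]1.C/[CH:2]=[N:7]/C>>C[C@H:2]1[N:1]2C(=O)CC[N:5]2[CH2:8][N:7]1C` have at each level of theory, on one set of optimised structures? The structures come first. In the five-membered ring of `[CH2:8]=[N+:5]1CCC(=O)[N-:1]1`, N1 carries the negative charge and stands between the carbonyl carbon and N5. N5 carries the positive charge and a double bond to the methylene carbon C8. In `C/[CH:2]=[N:7]/C`, C2 bears a methyl group and a hydrogen, and N7 bears a methyl group. Two bonds form, C8-N7 and N1-C2. C8-N5 drops to a single bond, and N7-C2 drops to a single bond. The product `C[C@@H:2]1[N:7](C)[CH2:8][N:5]2CCC(=O)[N:1]12` holds a new five-membered ring of N1, C2, N7, C8 and N5.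

The step drawn here, read from left to right, is a 1,3-dipolar cycloaddition of an azomethine imine to an imine.

The saddle point is endo. It and the minima on both sides were optimised at B3LYP-D3(BJ)/def2-SVP, and every other level here is a single point on those geometries. Two questions are open. How high is the barrier at the geometry's own level, and how far does the number shift at each of the other levels?

For all that comes next, energies are given in electronic energy at B3LYP-D3(BJ)/def2-SVP in the gas phase, unless something else is named, and a barrier is counted from the separated molecules. The calculation gives the step a barrier of 8.6 kcal/mol in electronic energy above the separated molecules at B3LYP-D3(BJ)/def2-SVP in the gas phase. Across the whole step there is a reaction energy of -31.5 kcal/mol in electronic energy between the separate, relaxed molecules of the two sides at B3LYP-D3(BJ)/def2-SVP in the gas phase.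

The next level keeps the functional and changes the basis set. The step now has a barrier of 13.6 kcal/mol in electronic energy above the separated molecules at B3LYP-D3(BJ)/def2-TZVP//B3LYP-D3(BJ)/def2-SVP in the gas phase. Its energy balance is a reaction energy of -22.2 kcal/mol in electronic energy between the separate, relaxed molecules of the two sides at B3LYP-D3(BJ)/def2-TZVP//B3LYP-D3(BJ)/def2-SVP in the gas phase. In electronic energy in the gas phase, the change from B3LYP-D3(BJ)/def2-SVP to B3LYP-D3(BJ)/def2-TZVP//B3LYP-D3(BJ)/def2-SVP raises the barrier, counted from the separated molecules, by 5.0 kcal/mol.

Then the functional changes and that basis set stays. Here the computed step shows a barrier of 10.9 kcal/mol in electronic energy above the separated molecules at PBE0-D3(BJ)/def2-TZVP//B3LYP-D3(BJ)/def2-SVP in the gas phase. The balance between the two sides is a reaction energy of -32.4 kcal/mol in electronic energy between the separate, relaxed molecules of the two sides at PBE0-D3(BJ)/def2-TZVP//B3LYP-D3(BJ)/def2-SVP in the gas phase. In electronic energy in the gas phase, the change from B3LYP-D3(BJ)/def2-SVP to PBE0-D3(BJ)/def2-TZVP//B3LYP-D3(BJ)/def2-SVP raises the barrier, counted from the separated molecules, by 2.3 kcal/mol.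

One further functional remains, again on that basis set. It assigns the step a barrier of 12.1 kcal/mol in electronic energy above the separated molecules at ωB97M-V/def2-TZVP//B3LYP-D3(BJ)/def2-SVP in the gas phase. The two sides are linked by a reaction energy of -33.5 kcal/mol in electronic energy between the separate, relaxed molecules of the two sides at ωB97M-V/def2-TZVP//B3LYP-D3(BJ)/def2-SVP in the gas phase. In electronic energy in the gas phase, the change from B3LYP-D3(BJ)/def2-SVP to ωB97M-V/def2-TZVP//B3LYP-D3(BJ)/def2-SVP raises the barrier, counted from the separated molecules, by 3.5 kcal/mol.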